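`C[C:6](=[O:3])[CH:2]=[C:8]=[O:10].C[C:7](c1cccc(C(F)(F)F)c1)=[O:4]>>C[C:6]1=[CH:2][C:8](=[O:10])[O:4][C@:7](C)(c2cccc(C(F)(F)F)c2)[O:3]1`

`C[C:6](=[O:3])[CH:2]=[C:8]=[O:10].C[C:7](c1ccoc1)=[O:4]>>C[C:6]1=[CH:2][C:8](=[O:10])[O:4][C@@:7](C)(c2ccoc2)[O:3]1`

The two reactions shown share their class: either one, taken from left to right as drawn, is a [4+2] cycloaddition of an alpha-oxoketene with a carbonyl compound to a 1,3-dioxin-4-one.

A single group separates the two reactions: on C7 the 3-(trifluoromethyl)phenyl member carries a 3-(trifluoromethyl)phenyl group, and the 3-furyl member carries a 3-furyl group. On the left-hand side of each stand two molecules. One is the alpha-oxoketene `C[C:6](=[O:3])[CH:2]=[C:8]=[O:10]`, the same in both members: a methyl group on the carbonyl carbon C6, whose oxygen is O3, then C2, which bears a hydrogen, then the ketene carbon C8 with its oxygen O10. The other is the carbonyl compound, `C[C:7](=[O:4])c1cccc(C(F)(F)F)c1` in the 3-(trifluoromethyl)phenyl member and `C[C:7](=[O:4])c1ccoc1` in the 3-furyl member, with C7 as its carbonyl carbon, O4 as its oxygen and a methyl group on C7 beside the changed group. The right-hand side is one molecule, `C[C:6]1=[CH:2][C:8](=[O:10])[O:4][C@:7](C)(c2cccc(C(F)(F)F)c2)[O:3]1` in the 3-(trifluoromethyl)phenyl member and `C[C:6]1=[CH:2][C:8](=[O:10])[O:4][C@@:7](C)(c2ccoc2)[O:3]1` in the 3-furyl member. It holds a six-membered ring. That ring runs C6, C2, C8, O4, C7, O3 and back to C6. Two bonds form, in both members alike: O3-C7 and C8-O4. No bond breaks outright. O3-C6, C2-C8 and C7-O4 each drop to a single bond, and C6-C2 rises to a double bond. The changed group stands directly on C7, an atom whose bonds change: on the left-hand side on the carbonyl carbon, on the right-hand side on the ring carbon between O3 and O4.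

In the solvent model no structure is relaxed again: reactants and products stand as optimised in the gas phase; the reaction energies compared are electronic ones, from the single level B3LYP-D3(BJ)/def2-SVP; a reaction energy is, for both members, the difference between the separate, relaxed molecules of the two sides, left-hand side subtracted from right-hand side; which member has the lower, that is the more negative, reaction energy is said only for differences above 1.0 kcal/mol.

Taken in the gas phase, the reaction energy is -29.4 kcal/mol in the 3-(trifluoromethyl)phenyl member's case and -28.1 kcal/mol in the 3-furyl member's; the 3-(trifluoromethyl)phenyl member's reaction energy is the lower of the two, by 1.3 kcal/mol.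

The reaction energies in a conductor-like polarizable continuum model of acetonitrile are -26.9 kcal/mol (the 3-(trifluoromethyl)phenyl member) and -25.1 kcal/mol (the 3-furyl member): a difference of 1.8 kcal/mol, and the 3-(trifluoromethyl)phenyl member lies lower.

The difference, the 3-furyl member's reaction energy less the 3-(trifluoromethyl)phenyl member's, is itself a reaction energy: that of a formal exchange, the 3-furyl member's reaction run forwards and the 3-(trifluoromethyl)phenyl member's run backwards.

On going from the gas phase to the conductor-like model of acetonitrile the reaction energy of the 3-(trifluoromethyl)phenyl member shifts by +2.5 kcal/mol, the one of the 3-furyl member by +3.0 kcal/mol; with its sign, the difference is +1.3 kcal/mol before and +1.8 kcal/mol after the change, 0.5 kcal/mol apart.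

From 468 reactions of this class 824 pairs were formed and counted: the median shift of a reaction energy is 1.7 kcal/mol in size, the median change of a difference 0.5 kcal/mol; eight in ten differences change by 1.1 kcal/mol or less; 551 pairs can be ranked in the gas phase, and in the conductor-like model of acetonitrile the ranking is unchanged in 502, reversed in 1 and lost, as too close, in 48; this pair was itself counted.

Given a further pair from this class, the difference in the conductor-like model of acetonitrile can be put equal to the one in the gas phase, a rule that is off by 1.1 kcal/mol or less eight times out of ten; the ranking is kept in 502 of 551 ranked pairs; the 0.5 kcal/mol of a difference compares with 1.7 kcal/mol for a reaction energy on its own: at least double; the 1.1 kcal/mol reflects how the differences scatter, not how accurate the continuum model is.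

The rule, applied to this pair, misses by 0.5 kcal/mol, within the 1.1 kcal/mol allowed; in the gas phase as in the conductor-like model of acetonitrile, the lower reaction energy belongs to the 3-(trifluoromethyl)phenyl member.

How often such an estimate holds was counted on some computed cases of the class; for further cases it may hold less often.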